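At the reactant end of the path, the bonds stand as drawn on the left of the reaction `FC[C:5](CF)=[O+:1][O-:8].COC(C[OH:6])OC>>COC(C[O:6][C:5](CF)(CF)[O:1][OH:8])OC`. The step drawn here, read from left to right, is an addition of the O-H bond of a single water or alcohol molecule across a carbonyl oxide, computed in the gas phase.

The left side holds two partners. In `[O-:8][O+:1]=[C:5](CF)CF`, C5 carries two fluoromethyl groups and a double bond to O1; O1 bears the positive formal charge and is joined to O8, which bears the negative one. In `COC(C[OH:6])OC`, a methylene group links the hydroxyl group, O6 with its H6, to a carbon that bears two methoxy groups. On the right, in `COC(C[O:6][C:5](CF)(CF)[O:1][OH:8])OC`, C5 has four single bonds, to the two fluoromethyl groups, to O1 and to O6, and a chain runs from C5 through O1 and O8 to H6. Read against each other, the two sides show that two bonds form, C5-O6 and O8-H6, and one breaks, O6-H6. C5-O1 drops to a single bond. H6 thus passes from O6 to O8, and the formal charges on O1 and O8 are gone on the right. What the drawing leaves open is the course of these changes: the place of the transition state, its height, and how the bonds move relative to one another.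

In what follows, the level is B3LYP-D3(BJ)/def2-SVP in the gas phase, the energies are given in electronic energy and a barrier is counted from the complex of the two partners, unless something else is named. For the bonds, the bond orders are of Wiberg's kind, in the IAO basis. The path runs in one stage.

The bonds to look at are C5-O6, O8-H6 and O6-H6: at 25% of the stretch of the path in which the bonds change, the electronic energy at B3LYP-D3(BJ)/def2-SVP in the gas phase is 11.5 kcal/mol above the complex of the two partners, with C5-O6 at 2.11 Å (bond order 0.23), O8-H6 at 1.53 Å (0.22), O6-H6 at 1.04 Å (0.66). Where, then, does the transition state lie? The transition state lies at 36% of the stretch of the path in which the bonds change. How high does it stand? The calculation gives a barrier that comes to 12.2 kcal/mol in electronic energy above the complex of the two partners at B3LYP-D3(BJ)/def2-SVP in the gas phase. Beside it stands a barrier that comes to 12.1 kcal/mol in electronic energy above the complex of the two partners at ωB97M-V/def2-TZVP//B3LYP-D3(BJ)/def2-SVP in the gas phase.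

How far have the three bonds come at that point? Early or late is judged here by the bond orders: on average the three forming and breaking bonds have come 29% of their way at the transition state (early under 40%, late over 60%), which makes it early; the place on the way, in per cent of the stretch, is a second measure. What of the two bonds at H6 there? O8-H6 and O6-H6 are about equally far along at the transition state. And do O8-H6 and O6-H6 change together along the path, or one after the other? Along the path O8-H6 and O6-H6 change together. At what point of the stretch is each of the three bonds half changed? C5-O6 is half changed at 45% of the stretch of the path in which the bonds change, O8-H6 is half changed at 43% of that stretch, and O6-H6 is half changed at 44% of that stretch.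

Turn next to the same three bonds, C5-O6, O8-H6 and O6-H6: at 78% of the stretch of the path in which the bonds change, the electronic energy at B3LYP-D3(BJ)/def2-SVP in the gas phase is 10.9 kcal/mol below the complex of the two partners, with C5-O6 at 1.61 Å (bond order 0.80), O8-H6 at 0.99 Å (0.75), O6-H6 at 1.67 Å (0.12). At 78% of that stretch the path is not yet at its end: the energy there lies 13.7 kcal/mol above the minimum at the product end of the path. The step as drawn has a -24.6 kcal/mol reaction energy in electronic energy between the minima at the two ends of the path at B3LYP-D3(BJ)/def2-SVP in the gas phase.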